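`CCC[NH2+:7][BH3-:8].C[N:6]=[CH2:3]`

Notes to self, groups first: N7 carries a propyl chain, two hydrogens (one of them H7) and a formal plus charge, and its neighbour B8 carries three hydrogens (one of them H8) and a formal minus charge. In the partner, N6 carries a methyl group and is double-bonded to C3, a methylene end. The reaction as drawn: `CCC[NH2+:7][BH3-:8].C[N:6]=[CH2:3]>>CCC[NH:7][BH2:8].C[NH:6][CH3:3]`. As drawn, from left to right, this step is a transfer of two hydrogens from an amine borane to an imine. On the amine borane, H7-N7 breaks and B8-H8 breaks. On the imine, H7-N6 forms, H8-C3 forms, and C3-N6 drops to a single bond. New in the products: N6 now bears the former H7, C3 now bears the former H8 as a methyl group, N7 bears one hydrogen and B8 two, and neither product has a formal charge. Counted from the separated molecules: electronic energies, gas phase, geometries from B3LYP-D3(BJ)/def2-SVP throughout. 12.0 kcal/mol at B3LYP/def2-SVP, 5.4 kcal/mol at B3LYP-D3(BJ)/def2-SVP: this step's barrier moves by -6.6 kcal/mol between the two. The moves of 122 steps computed alike in its class have the median -7.3 kcal/mol; between -8.3 kcal/mol and -5.9 kcal/mol fall eight of ten moves: this step lies inside that span. The barrier at B3LYP-D3(BJ)/def2-SVP of a next step computed alike is estimated by its barrier at B3LYP/def2-SVP with the class's median added, give or take 1.4 kcal/mol: eight of ten or more of the steps counted came within the allowance. With no median added, this step's two barriers, 12.0 kcal/mol and 5.4 kcal/mol, are 6.6 kcal/mol apart; the median puts the sum at 4.7 kcal/mol, a distance of 0.7 kcal/mol: within the allowance. This step belongs to the 122 steps counted. B3LYP-D3(BJ)/def2-SVP puts this step's barrier too low: on the same geometries ωB97M-V/def2-TZVP gives 14.4 kcal/mol.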